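Which groups sit on the reacting atoms of `C[C:3](=[O:6])[CH-:1][N+:9]#[C:8]c1ccccc1Cl>>C[c:3]1[o:6][c:8](-c2ccccc2Cl)[n:9][cH:1]1`?

The step drawn here, read from left to right, is a ring closure of a C-acyl nitrile ylide to an oxazole.

C3 is a carbonyl carbon: it carries a methyl group and a double bond to O6, and its third neighbour is C1. C1 bears one hydrogen and the formal negative charge, and it is also bonded to N9. N9 bears the formal positive charge and is triply bonded to C8. C8 carries a benzene ring with chlorine on the carbon next to the point of attachment.

Which bonds change? One bond forms: C8-O6, which joins the carbonyl oxygen to the carbon of the triple bond. As drawn, C3-O6 drops to a single bond, C1-C3 rises to a double bond, and C8-N9 drops to a double bond.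

What is new in the product, `C[c:3]1[cH:1][n:9][c:8](-c2ccccc2Cl)[o:6]1`? It has a five-membered ring that holds O6 and N9, closed by the new bond, and it carries no formal charges. C8 now bears O6 beside N9 and the chlorinated benzene ring.

Counted from the reactant at its lowest located minimum: electronic energies, gas phase, geometries from B3LYP-D3(BJ)/def2-SVP throughout.

Between M06-2X/def2-TZVP and ωB97M-V/def2-TZVP this step's barrier moves by -1.7 kcal/mol: from 2.4 kcal/mol to 0.7 kcal/mol.

In its class the 53 steps computed alike have a median move of -1.9 kcal/mol; between -3.2 kcal/mol and -1.3 kcal/mol fall eight of ten moves: this step lies inside that span.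

For a next step computed alike, put the ωB97M-V/def2-TZVP barrier at the M06-2X/def2-TZVP barrier plus the class's median, allowance 1.3 kcal/mol: no fewer than eight of ten counted steps lay within the allowance.

With no median added, this step's two barriers, 2.4 kcal/mol and 0.7 kcal/mol, are 1.7 kcal/mol apart; after the median is added the sum, 0.5 kcal/mol, stands 0.2 kcal/mol away, within the allowance.

This step is itself among the 53 steps counted.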